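`FC(F)/[CH:6]=[CH:2]\[CH2:7][SiH3:9]`

Two bonds have to change at silicon: Si9-C6 forms and Si9-C7 breaks, in the reaction `FC(F)/[CH:6]=[CH:2]\[CH2:7][SiH3:9]>>FC(F)[C@H:6]([CH:2]=[CH2:7])[SiH3:9]`. As drawn, from left to right, this step is a 1,3-silyl shift of an allylsilane.

Read the left side of the drawing from the fluorines. A difluoromethyl group stands on C6, C6 is doubly bonded to C2, C2 carries the methylene carbon C7, and C7 bears the silyl group with Si9. On the right side the same chain of three carbons is there, but Si9 stands on C6, which now holds the difluoromethyl group, the silyl group and one hydrogen, while C2 and C7 make up a terminal double bond. So C2-C6 drops to a single bond, and C7-C2 rises to a double bond. Each of the three chain carbons keeps its hydrogens, the two sides hold the same atoms, and C6 becomes a stereocentre.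

The drawing fixes where Si9 starts and where it ends. It gives neither the height of the path nor the place of its transition state. The path can now be followed from the reactant end. What follows is electronic energy at B3LYP-D3(BJ)/def2-SVP in the gas phase wherever nothing else is named, with each barrier counted from the minimum at the reactant end of the path. Bond orders are Wiberg bond orders in the IAO basis and charges are IAO charges.

Look at Si9 and its two partners, C7 and C6: at 1% of the stretch of the path in which the bonds change the electronic energy at B3LYP-D3(BJ)/def2-SVP in the gas phase is 17.7 kcal/mol above the minimum at the reactant end of the path, with Si9-C6 at 2.85 Å (bond order 0.05), Si9-C7 at 1.94 Å (0.82).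

C2 links C7 and C6, and Si9 has to get from one of these carbons to the other. Where does the transition state lie? The transition state lies at 52% of the stretch of the path in which the bonds change.

How far have Si9-C6 and Si9-C7 got in bond order at that point? The two forming and breaking bonds have made 50% of their change in bond order at the transition state, on average: by that measure (under 40% early, over 60% late) it is central; where it lies on the way, in per cent of the stretch, is another measure.

How high does the transition state stand over the reactant? The calculation gives a barrier in electronic energy above the minimum at the reactant end of the path at B3LYP-D3(BJ)/def2-SVP in the gas phase that comes to 49.4 kcal/mol. Beside it stands a barrier in electronic energy above the minimum at the reactant end of the path at ωB97M-V/def2-TZVP//B3LYP-D3(BJ)/def2-SVP in the gas phase that comes to 47.7 kcal/mol. The path runs in one stage.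

What has become of Si9-C6 and Si9-C7 on the far side of the transition state? At 76% of the stretch of the path in which the bonds change the electronic energy at B3LYP-D3(BJ)/def2-SVP in the gas phase is 39.7 kcal/mol above the minimum at the reactant end of the path, with Si9-C6 at 2.14 Å (bond order 0.60), Si9-C7 at 2.58 Å (0.08). The point at 76% of that stretch is not the path's end: its energy stands 38.7 kcal/mol above the minimum at the product end of the path. Overall, the step has a reaction energy in electronic energy between the minima at the two ends of the path at B3LYP-D3(BJ)/def2-SVP in the gas phase that comes to 1.0 kcal/mol.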